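`CO/[CH:9]=[CH:7]\[CH2:5][O:1][C:6]#[N:4]`

Six atoms form the ring in which the bonds change: O1, C5, C7, C9, N4 and C6. Each of them has to be placed in the drawing: `CO/[CH:9]=[CH:7]\[CH2:5][O:1][C:6]#[N:4]>>CO[C@@H:9]([CH:7]=[CH2:5])[N:4]=[C:6]=[O:1]`. The step drawn here, read from left to right, is a [3,3]-sigmatropic rearrangement of an allylic cyanate or thiocyanate to an isocyanate or isothiocyanate.

On the left, O1 is bonded to the methylene carbon C5 and to C6, and C6 is triple-bonded to N4: the cyano group. C5 is bonded to C7, C7 is double-bonded to C9, and C9 carries the methoxy group. On the right, C9 carries that same methoxy group and is bonded to N4 and to C7; C7 is double-bonded to C5, and the chain N4, C6, O1 is joined by two double bonds. Reading the two sides against each other, N4-C9 forms and O1-C5 breaks. C6-O1 rises to a double bond, C5-C7 rises to a double bond, C7-C9 drops to a single bond, and N4-C6 drops to a double bond.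

The drawing fixes the two ends of the path. What lies between them is a matter for the calculation. The setting, unless another is named: electronic energy, B3LYP-D3(BJ)/def2-SVP, the gas phase, with a barrier measured from the minimum at the reactant end of the path. By bond order is meant the Wiberg bond order in the IAO basis.

Take the pair N4 and C9 and the pair O1 and C5: how far apart do they stand, and what bond order does each pair have? The point at 3% of the stretch of the path in which the bonds change has an electronic energy at B3LYP-D3(BJ)/def2-SVP in the gas phase of 4.4 kcal/mol above the minimum at the reactant end of the path, with 2.88 Å for N4-C9 (bond order 0.02), 1.62 Å for O1-C5 (0.71).

That leaves the saddle point, and a sceptic wants it located. Where does the transition state lie? The transition state is reached at 27% of the stretch of the path in which the bonds change. How far have the bonds come there? Judged by how far the bond changes have come at the transition state, 34% on average (under 40% early, over 60% late), the transition state is early; the per cent of the stretch says where it lies on the way, which is another measure. How high does it stand? The climb comes out as a barrier of 8.9 kcal/mol above the minimum at the reactant end of the path, in electronic energy at B3LYP-D3(BJ)/def2-SVP in the gas phase. Beside that value stands a barrier of 12.4 kcal/mol above the minimum at the reactant end of the path, in electronic energy at ωB97M-V/def2-TZVP//B3LYP-D3(BJ)/def2-SVP in the gas phase.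

Two bonds are in play, O1-C5 and N4-C9. Do they change together or one after the other? Along the path N4-C9 lags behind O1-C5. At which point of the stretch does each reach the middle of its change? O1-C5 has made half of its change by 22% of the stretch of the path in which the bonds change, and N4-C9 has made half of its change by 72% of that stretch.

Then back to N4 and C9, and to O1 and C5, past the transition state. What do the same two pairs measure now? The point at 74% of the stretch of the path in which the bonds change has an electronic energy at B3LYP-D3(BJ)/def2-SVP in the gas phase of 2.2 kcal/mol below the minimum at the reactant end of the path, with 1.95 Å for N4-C9 (bond order 0.50), 2.65 Å for O1-C5 (0.04). The point at 74% of that stretch is not the path's end: its energy stands 24.5 kcal/mol above the minimum at the product end of the path. The calculation finds a reaction energy that comes to -26.7 kcal/mol between the minima at the two ends of the path, in electronic energy at B3LYP-D3(BJ)/def2-SVP in the gas phase.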